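`[CH2:4]=[O+:5][O-:1].CC(=O)O[CH:9]=[C:6](C)C`

Notes for later, on one step. Start with what sits on the reacting atoms. In the three-atom partner, C4 is a methylene end carrying two hydrogens, O5 in the middle holds the formal positive charge, and O1 at the outer end holds the formal negative charge. In the alkene, C9 carries one hydrogen and the acetoxy group, bound through its ester oxygen, while C6 carries two methyl groups and no hydrogen. One alkene carbon therefore bears an oxygen substituent and the other bears two carbon substituents. The step as drawn:

`[CH2:4]=[O+:5][O-:1].CC(=O)O[CH:9]=[C:6](C)C>>CC(=O)O[C@H:9]1[O:1][O:5][CH2:4][C:6]1(C)C`

The step drawn here, read from left to right, is a 1,3-dipolar cycloaddition of a carbonyl oxide to an alkene.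

Now read the two sides against each other. C4 bonds to C6, so the methylene end goes to the carbon with the two methyl groups. O1 bonds to C9, so the outer oxygen goes to the carbon with the acetoxy group. Two bonds form: C4-C6 and O1-C9. C4-O5 drops to a single bond, and C6-C9 drops to a single bond. The product as drawn holds a five-membered ring with two neighbouring oxygens. C9 ends up bound to O1 and still bears the acetoxy group. C6 keeps both methyl groups and now stands between C4 and C9.

Ground rules for the numbers: unless something else is named, an energy here is an electronic energy at B3LYP-D3(BJ)/def2-SVP in the gas phase, and a barrier is counted from the complex of the two partners. Also, the charges are IAO charges and the bond orders are of Wiberg's kind, in the IAO basis.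

On the path, look at the distances C4-C6 and O1-C9. 26% into the stretch of the path in which the bonds change, the electronic energy at B3LYP-D3(BJ)/def2-SVP in the gas phase stands at 4.6 kcal/mol above the complex of the two partners; C4-C6 is 2.44 Å long (bond order 0.18), O1-C9 is 2.56 Å long (0.12).

Where does the transition state lie? The transition state comes at 33% of the stretch of the path in which the bonds change.

How far have the forming bonds come there? The two forming bonds have made 21% of their change in bond order at the transition state, on average: by that measure (under 40% early, over 60% late) it is early; where it lies on the way, in per cent of the stretch, is another measure.

How high is the barrier? The calculation finds a barrier of 4.9 kcal/mol in electronic energy above the complex of the two partners at B3LYP-D3(BJ)/def2-SVP in the gas phase. Right beside it stands a barrier of 6.1 kcal/mol in electronic energy above the complex of the two partners at ωB97M-V/def2-TZVP//B3LYP-D3(BJ)/def2-SVP in the gas phase. The path runs in one stage.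

Back to C4 and C6, and to O1 and C9. 75% into the stretch of the path in which the bonds change, the electronic energy at B3LYP-D3(BJ)/def2-SVP in the gas phase stands at 21.0 kcal/mol below the complex of the two partners; C4-C6 is 1.68 Å long (bond order 0.86), O1-C9 is 1.95 Å long (0.64).

At 75% of that stretch the path is not yet at its end: the energy there lies 37.2 kcal/mol above the minimum at the product end of the path. For the step as a whole, the calculation has a -58.2 kcal/mol reaction energy in electronic energy between the minima at the two ends of the path at B3LYP-D3(BJ)/def2-SVP in the gas phase.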